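Question: how does `C[CH2:8][C:9](C)([NH2:5])[NH:3]C(=O)O` expel ethane, and where along the path do the bonds change?

Read the drawn structure to begin with. C9 is a carbon with four different neighbours: a methyl group, the amino nitrogen N5, the nitrogen N3 and the ethyl group, whose inner carbon is C8. N3 carries the hydrogen H3 and a carbamic acid group. The labelled reaction is `C[CH2:8][C:9](C)([NH2:5])[NH:3]C(=O)O>>C/[C:9]([NH2:5])=[N:3]/C(=O)O.C[CH3:8]`. To reach the products `C/[C:9]([NH2:5])=[N:3]/C(=O)O` and `C[CH3:8]`, C9-C8 breaks, N3-H3 breaks and C8-H3 forms, while C9-N3 rises to a double bond. The reacting atoms N3, C9, C8 and H3 make up a ring of four atoms at the transition state.

From the structures alone, a forecaster expected a costly step. It reasoned that the carbon-carbon bond to be broken is strong and unpolarised, and that the receiving carbon is an unactivated alkyl carbon. The forecaster argued that the four-membered arrangement should give poor orbital overlap. The forecaster thought that the amino group on C9 and the carbamic acid group on N3 could help the new double bond, but it reasoned that they could not offset the price of the carbon-carbon cleavage. The forecaster assumed that C9-C8 would have to lengthen before C8 could take up H3, so it expected a late transition state. It also expected the hydrogen to leave N3 before it is bound to C8. The path should then run in two stages, the forecaster reasoned, with carbon-carbon loosening followed by the hydrogen hop.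

Now the calculation. Two conventions apply throughout: unless something else is named, an energy here is an electronic energy at B3LYP-D3(BJ)/def2-SVP in the gas phase, and a barrier is counted from the minimum at the reactant end of the path; and by bond order is meant the Wiberg bond order in the IAO basis.

Follow the path from the reactant end and look at the four-membered ring near the middle of the stretch, asking where H3 sits relative to N3 and C8. There, 51% into the stretch of the path in which the bonds change, the electronic energy at B3LYP-D3(BJ)/def2-SVP in the gas phase stands at 60.5 kcal/mol above the minimum at the reactant end of the path; C8-H3 is 2.03 Å long (bond order 0.03), N3-H3 is 1.02 Å long (0.83), C9-C8 is 2.32 Å long (0.55).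

Where is the top of the path? In the calculation, the transition state lies at 70% of the stretch of the path in which the bonds change. The climb to it comes out as a barrier of 75.2 kcal/mol in electronic energy above the minimum at the reactant end of the path at B3LYP-D3(BJ)/def2-SVP in the gas phase. A single-point energy on the same geometry gives a barrier of 82.5 kcal/mol in electronic energy above the minimum at the reactant end of the path at ωB97M-V/def2-TZVP//B3LYP-D3(BJ)/def2-SVP in the gas phase. On the height, the blind forecast of 70.0 kcal/mol for the barrier in electronic energy above the minimum at the reactant end of the path at B3LYP-D3(BJ)/def2-SVP in the gas phase came out 5.2 kcal/mol too low.

How do the three bonds stand against each other at the saddle point? Here at the transition state, C9-C8 is further along than N3-H3, and at the transition state, C8-H3 is less advanced than C9-C8. Concerning the position of the saddle point: the blind forecast that the transition state would be late does not hold: judged by how far the bond changes have come, the transition state is central.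

Next, look just past the top, at the hydrogen between its two partners and at what remains between C9 and C8. The computed path shows that 75% into the stretch of the path in which the bonds change, the electronic energy at B3LYP-D3(BJ)/def2-SVP in the gas phase stands at 71.1 kcal/mol above the minimum at the reactant end of the path; C8-H3 is 1.44 Å long (bond order 0.48), N3-H3 is 1.31 Å long (0.34), C9-C8 is 2.40 Å long (0.12).

The midpoints of the individual changes can be placed on the same scale: C9-C8 reaches half of its change at 58% of the stretch of the path in which the bonds change, N3-H3 reaches half of its change at 72% of that stretch, and C8-H3 reaches half of its change at 75% of that stretch.

As for the two bonds to H3, the blind forecast that N3-H3 would change before C8-H3 along the path stays open: the calculation does not settle it. The forecast that the path would run in two stages does not hold: along the path the bonds change in one stage.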